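`C/[C:2](O)=[N:6]/[C:7](O)=[CH:3]\C`

At the saddle point of this step, the reacting atoms C2, N6, C7 and C3 form a ring of four atoms, and the reaction as drawn is `C/[C:2](O)=[N:6]/[C:7](O)=[CH:3]\C>>C[C@@:2]1(O)[N:6]=[C:7](O)[C@H:3]1C`. A carbon-carbon bond forms, a carbon-nitrogen single bond becomes a double bond, a carbon-carbon double bond becomes a single bond and a carbon-nitrogen double bond becomes a single bond: this step and the other members of its class, steps that start from one molecule, taken from a public data set and computed anew, share this pattern of bonds. The sorting looks at the changing bonds and at which of them share an atom, at nothing beyond in the molecule; the members hold up to 10 non-hydrogen atoms. The reactant is one open-chain molecule with N6 standing between C2 and C7. C2 is double-bonded to N6 and bears a methyl group and a hydroxyl group. C7 is single-bonded to N6, double-bonded to C3 and bears the second hydroxyl group. C3 bears a methyl group and one hydrogen. Both double bonds are drawn with a defined geometry. In the step, C2-C3 forms between the two outer atoms of the chain C2, N6, C7, C3. C7-C3 drops to a single bond, C7-N6 rises to a double bond, and C2-N6 drops to a single bond. The product has a new four-membered ring. C2 now bears four single bonds, to N6, C3, the methyl group and the hydroxyl group, and C3 bears four, to C2, C7, the methyl group and the hydrogen; each is drawn as a stereocentre with a defined configuration. C7 now bears the double bond to N6 beside its hydroxyl group. Both barriers count from the minimum at the reactant end of the path, at B3LYP-D3(BJ)/def2-SVP in the gas phase, with geometries and harmonic frequencies of that level; in this class one molecule passes through the saddle point. A barrier with zero-point energy is the electronic barrier plus the change in the energy that vibrations retain at absolute zero. With zero-point energy the barrier of this step reads 43.8 kcal/mol, in electronic energy 44.6 kcal/mol: they differ by the correction, -0.8 kcal/mol. 190 steps counted for the class: a median correction of -0.9 kcal/mol, four in five between -1.7 kcal/mol and -0.4 kcal/mol; this step's correction lies inside that range. An estimate for a further step of the class: its electronic barrier with 0.9 kcal/mol taken off, give or take 0.8 kcal/mol; at least four counted steps in five bear that out. On this step the rule predicts 43.7 kcal/mol, the calculation finds 43.8 kcal/mol, 0.1 kcal/mol away, inside the margin.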